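In `COc1cccc([C:8]#[CH:7])c1.C1CO[BH:4]O1>>COc1cccc(/[CH:8]=[CH:7]/[B:4]2OCCO2)c1`, C8 carries a benzene ring with a methoxy group on it, C7 carries its own hydrogen, and B4 sits between two ring oxygens and also bears H4. Two bonds form, C7-B4 and C8-H4, and B4-H4 breaks. The triple bond C7-C8 on the left is drawn double on the right. As drawn, from left to right, this step is a hydroboration of an alkyne by a free monomeric borane, boron and hydrogen adding to one side over four centres.

How high is the climb to the saddle point of this step? Several numbers can answer that for one and the same structure, so each has to be named with care. Here is the convention of this text: unless something else is named, barriers are counted from the separated molecules and given in electronic energy, in the gas phase, at ωB97M-V/def2-TZVP//B3LYP-D3(BJ)/def2-SVP. On that count, the calculation finds a 34.2 kcal/mol barrier in electronic energy above the separated molecules at ωB97M-V/def2-TZVP//B3LYP-D3(BJ)/def2-SVP in the gas phase.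

From where else can the climb be counted? The two molecules also form a complex at the reactant end of the path, and that minimum is a starting point of its own. From it, the saddle point carries a 39.2 kcal/mol barrier in electronic energy above the complex of the two partners at ωB97M-V/def2-TZVP//B3LYP-D3(BJ)/def2-SVP in the gas phase.

How far apart do the two zeros lie? Counted from the complex of the two partners the barrier in electronic energy at B3LYP-D3(BJ)/def2-SVP in the gas phase is 7.2 kcal/mol higher than counted from the separated molecules. One caution: in a basis of this size each partner borrows the other's basis functions once the two are close, which lowers the complex and the transition state by a few kcal/mol against the separated molecules (basis-set superposition).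

What do other levels make of the same structures? On the geometries optimised at B3LYP-D3(BJ)/def2-SVP, the saddle point's and those of the minima on both sides, the barrier in electronic energy above the separated molecules in the gas phase comes to 32.0 kcal/mol at B3LYP-D3(BJ)/def2-SVP, 35.3 kcal/mol at M06-2X/def2-TZVP, 34.9 kcal/mol at ωB97X-D/def2-TZVP and 34.2 kcal/mol at ωB97M-V/def2-TZVP. Taken one at a time, with B3LYP-D3(BJ)/def2-SVP as the reference, M06-2X/def2-TZVP//B3LYP-D3(BJ)/def2-SVP gives a barrier, counted from the separated molecules, that is 3.3 kcal/mol higher, in electronic energy in the gas phase. Likewise, with B3LYP-D3(BJ)/def2-SVP as the reference, ωB97X-D/def2-TZVP//B3LYP-D3(BJ)/def2-SVP gives a barrier, counted from the separated molecules, that is 2.9 kcal/mol higher, in electronic energy in the gas phase.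

What does a surrounding medium do to the number? With acetonitrile around the molecules, the barrier, counted from the separated molecules, moves by 0.5 kcal/mol on the way from the gas phase into a conductor-like polarizable continuum model of acetonitrile, at B3LYP-D3(BJ)/def2-SVP, in electronic energy: the two values count as about the same. Under the second model of acetonitrile, the barrier, counted from the separated molecules, moves by 0.2 kcal/mol on the way from the gas phase into the SMD (solvation model based on density) continuum model of acetonitrile, at B3LYP-D3(BJ)/def2-SVP, in electronic energy: the two values count as about the same. With toluene around them, the barrier, counted from the separated molecules, moves by 0.3 kcal/mol on the way from the gas phase into a conductor-like polarizable continuum model of toluene, at B3LYP-D3(BJ)/def2-SVP, in electronic energy: the two values count as about the same. Under the second model of toluene, the barrier, counted from the separated molecules, moves by 0.2 kcal/mol on the way from the gas phase into the SMD (solvation model based on density) continuum model of toluene, at B3LYP-D3(BJ)/def2-SVP, in electronic energy: the two values count as about the same.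

Where does the step lead? On the right stands `COc1cccc(/[CH:8]=[CH:7]/[B:4]2OCCO2)c1`, with boron on C7 and the former H4 on C8. The step shows a reaction energy that comes to -45.0 kcal/mol in electronic energy between the minima at the two ends of the path at ωB97M-V/def2-TZVP//B3LYP-D3(BJ)/def2-SVP in the gas phase. It also shows a reaction energy that comes to -46.6 kcal/mol in electronic energy between the minima at the two ends of the path at B3LYP-D3(BJ)/def2-SVP in the gas phase.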